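How high is the barrier for `C(/c1ccccc1)=C\C[N:5](CCC[CH2:6][Br:7])Cc1cccc2c1cccc2>>[Br-:7].c1cccc(c1)/C=C/C[N+:5]1(Cc2c3c(ccc2)cccc3)[CH2:6]CCC1`, and how long are the two changing bonds at the transition state?

A forecaster seeing only these structures would start from one thing: a neutral molecule should become a cation and an anion. Let us put a name to the step before going on with that thought. As drawn, the step is a cyclisation in which an amine drives out bromide from its own chain. Reading the drawing, C6-N5 forms and Br7-C6 breaks. The ring in the product has five members.

Now follow the reasoning patiently, because there are two sides to weigh. The forecaster reasoned that in the gas phase only the mutual attraction of the growing charges and the polarizability of the molecule could offset the cost of separating them. On the helpful side, it thought that a good leaving group and a reasonably strong amine nucleophile should ease the step. It reasoned that the naphthylmethyl and cinnamyl groups could stabilize the positive charge developing on N5. It thought the departing bromide could gain from contact with polarized hydrogens next to N5. On the other side, it assumed that freezing a few chain rotors would raise the free energy. The forecaster expected the five-membered ring to prevent a perfectly linear arrangement of N5, C6 and Br7. It expected the two substituents on N5 to work against the closure too. These effects should roughly balance, the forecaster concluded. For the geometry, the forecaster argued that charge separation would demand a late transition state. The forecaster pictured a strongly stretched carbon-bromine bond beside a fairly short nitrogen-carbon bond.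

Now let us open the calculation. OrbMol v2 (a neural network potential) yielded energies and geometries. Numbers mean gas-phase free energy (298 K and 1 atm, low modes after Grimme), measured from the starting minimum.

Your first question comes first. The climb comes out as a 25.1 kcal/mol barrier. The blind forecast of 21.0 kcal/mol for the barrier proved 4.1 kcal/mol too low. Next comes a reaction energy of 0.1 kcal/mol, between the two end minima, where the products remain together as an ion pair. A single initial conformer lies behind the barrier.

How far have the two bonds come at the transition state? Bond orders are of Wiberg's kind, computed with GFN2-xTB. The computation gives a bond order of 0.34 for C6-N5 in the transition structure beside a bond order of 0.55 for Br7-C6.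

That brings us to your second question. Take Br7-C6 now, the bond that breaks. The optimised structures show Br7-C6 of length 1.95 Å in the path's first minimum and a Br7-C6 distance of 2.50 Å in the transition structure. The forecast of 2.60 Å for Br7-C6 proved 0.10 Å too long. Then comes C6-N5, the new bond. Here the computed structures give C6-N5 of length 1.53 Å at the product end of the path and a C6-N5 distance of 2.03 Å in the transition structure. The guess of 2.05 Å for C6-N5 was 0.02 Å too long. The potential aims to copy ωB97M-V in def2-TZVPD. The uphill reaction energy belongs to the gas phase. A polar solvent stabilises the ammonium and bromide ions, and there such a ring closure runs downhill.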